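Here is the problem on the board: `Cn1c[c:9]([CH3:4])[n:2]n1>>CN1C=[C:9]=[N+:2]([CH3:4])[N-]1`. We want to know how high the barrier of this step is and where the transition state stands between reactant and product. The convention for the answer is this: unless something else is named, an energy here is an electronic energy with zero-point energy at B97-D3/def2-mSVP in the gas phase, and a barrier is counted from the reactant as the data set optimised it. The energies at B97-D3/def2-mSVP are those of the data set of Grambow, Pattanaik and Green; the set checked that the motion of the imaginary mode fits the bonds that change and reports no path followed down from the saddle point; bond orders, charges and any energy named at B3LYP-D3(BJ)/def2-SVP are ours, on the data set's geometries.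

Let us read the structures. The reactant `[CH3:4][c:9]1cn(C)n[n:2]1` is a five-membered ring with three nitrogens in a row and two carbons. One methyl group sits on a ring nitrogen and stays where it is. The other methyl group, C4, sits on the ring carbon C9, and C9 has the ring nitrogen N2 as its neighbour. In the product `CN1C=[C:9]=[N+:2]([CH3:4])[N-]1` that methyl carbon is bonded to N2, which is drawn with a positive formal charge, while the adjacent nitrogen is drawn negative and C9 carries two double bonds inside the ring.

Which bonds change? C9-C4 breaks and C4-N2 forms, and nothing else on the list. C9 and N2 are already bonded to each other, so the reacting atoms C4, C9 and N2 form a ring of three atoms at the saddle point.

What does that triangle look like? We begin with the reactant, where the calculation gives C9-C4 at 1.50 Å in the reactant as the data set optimised it. At the saddle point it gives lengths of 1.83 Å for C4-N2 and 2.02 Å for C9-C4 at the transition state, with a single imaginary frequency of 689i cm-1. The product then has C4-N2 at 1.46 Å in the product as the data set optimised it.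

How far has each bond come? We need a measure for that: bond orders are Wiberg bond orders in the IAO basis and charges are IAO charges, at B3LYP-D3(BJ)/def2-SVP on the data set's geometries. The methyl carbon is held by a C4-N2 bond order of 0.52 at the transition state and a C9-C4 bond order of 0.42. As shares of the change: C4-N2 stands at 52% of its change in bond order, and C9-C4 stands at 60% of its change in bond order. On the pair as a whole, the two forming and breaking bonds have made 56% of their change in bond order on average.

What kind of transition state is that? By this measure, this is a central transition state.

How does the product stand in energy? For this step the calculation gives a reaction energy of 45.2 kcal/mol in electronic energy with zero-point energy at B97-D3/def2-mSVP in the gas phase (between the two sides as the data set optimised them).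

And how high is the climb? The calculation gives a 100.3 kcal/mol barrier in electronic energy with zero-point energy at B97-D3/def2-mSVP in the gas phase (above the reactant as the data set optimised it). For the way back we have a reverse barrier of 55.1 kcal/mol in electronic energy with zero-point energy at B97-D3/def2-mSVP in the gas phase (above the product as the data set optimised it).

In short: a barrier of 100.3 kcal/mol in electronic energy with zero-point energy at B97-D3/def2-mSVP in the gas phase (above the reactant as the data set optimised it); a central transition state.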